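`C[C@@:2]12CC[C@@H:5]([N:7]=[N:6]1)[N:3]=[N:8]2>>C[C:2]1=[N:6][N:7]=[CH:5]CC1.[N:3]#[N:8]`

`CCS[C@H]1C[C@@H:5]2[N:7]=[N:6][C@@:2]1(C)[N:8]=[N:3]2>>CCS[C@H]1C[CH:5]=[N:7][N:6]=[C:2]1C.[N:3]#[N:8]`

Taken from left to right as drawn, each of the two reactions is a retro-Diels-Alder loss of dinitrogen from the bridged adduct of an azine and an alkene or allene.

Same in both reactions: the atoms whose bonds change, and the changes themselves. The left-hand side of each is one bridged molecule with bridgeheads C2 and C5, and C2 carries a methyl group. Three bridges join C2 and C5: N6 and N7, N8 and N3, and two ring carbons. The right-hand side of each is two separate molecules, a six-membered ring and dinitrogen. The ring holds C2, N6, N7 and C5, along with the two ring carbons of the old bridge; the dinitrogen is N3 and N8. C2-N8 and N3-C5 break. C2-N6 rises to a double bond, and so does C5-N7. N7-N6 drops to a single bond. N8-N3 rises to a triple bond.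

The one changed group sits in the bridge of two ring carbons. In the hydrogen member, both of these carbons carry hydrogens alone. In the ethylthio member, the ring carbon bonded to C2 carries an ethylthio group in place of one hydrogen. That carbon stays bonded to C2 on the right-hand side, so the group sits next to C2 on both sides, with the methylene carbon between it and C5.

The structures of reactants and products were optimised once, in the gas phase, and both media use them; which member has the lower, that is the more negative, reaction energy is said only for differences above 1.0 kcal/mol; for both members the reaction energy is taken between the separate, relaxed molecules of the two sides, right-hand side less left-hand side; the reaction energies compared are electronic ones, from the single level B3LYP-D3(BJ)/def2-SVP.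

In the gas phase the hydrogen member shows a reaction energy of -32.3 kcal/mol, the ethylthio member one of -34.0 kcal/mol; the two differ by 1.7 kcal/mol, with the ethylthio member the lower.

For the reaction energy in a conductor-like polarizable continuum model of acetonitrile the calculation returns -32.8 kcal/mol for the hydrogen member and -34.8 kcal/mol for the ethylthio member; the difference comes to 2.0 kcal/mol, and the lower value belongs to the ethylthio member.

The difference, the ethylthio member's reaction energy less the hydrogen member's, is what a formal exchange would cost or give: the ethylthio member's reaction forwards together with the hydrogen member's backwards.

The step from the gas phase to the conductor-like model of acetonitrile changes the reaction energy of the hydrogen member by -0.5 kcal/mol and that of the ethylthio member by -0.8 kcal/mol; the difference was -1.7 kcal/mol and becomes -2.0 kcal/mol: a change of 0.3 kcal/mol.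

The count for this class covers 416 pairs built from 385 reactions: one reaction energy shifts by 2.4 kcal/mol and a pair's difference by 0.3 kcal/mol (median sizes); in eight pairs out of ten the difference changes by 0.7 kcal/mol at most; for the 191 pairs that can be ranked in the gas phase, the ranking in the conductor-like model of acetonitrile is the same in 157, reversed in none and too close to call in 34; this pair is one of the pairs counted for the class.

In the case of one more pair from this class, the difference in the gas phase is kept as the estimate in the conductor-like model of acetonitrile, with 0.7 kcal/mol either way covering eight cases out of ten; the ranking is kept in 157 of 191 ranked pairs; a difference changes by 0.3 kcal/mol in the median, a reaction energy on its own shifts by 2.4 kcal/mol: at least twice as much; the counts compare one setting with the other and give no verdict on the continuum model.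

For this pair the rule is off by 0.3 kcal/mol, a miss within the 0.7 kcal/mol that covers eight pairs in ten; and the ethylthio member keeps the lower reaction energy from the gas phase to the conductor-like model of acetonitrile.

How often such an estimate holds was counted on some computed cases of the class; for further cases it may hold less often.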